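Here are the structures as drawn: `Cc1ccc(/[CH:8]=[CH:7]/[O:3][CH2:2][CH:5]=[CH2:1])cc1>>Cc1ccc([C@@H:8]([CH2:1][CH:5]=[CH2:2])[CH:7]=[O:3])cc1`. Which groups sit on the reacting atoms? On the left, C8 carries an aryl ring and one hydrogen, and the ring has a methyl group para to C8. A double bond joins C8 to C7. C7 holds one hydrogen and the oxygen O3. O3 is an ether oxygen, with C7 on one side and the methylene carbon C2 on the other. C2 is bonded to C5, and a double bond joins C5 to C1, a terminal methylene carbon.

Now count along the chain: C8, C7, O3, C2, C5, C1. That makes six atoms, and the two ends of the chain are C8 and C1.

What do you see on the right? C8 now bears four different groups: the aryl ring, its hydrogen, C7 and C1. C7 is now an aldehyde carbon, with O3 as its carbonyl oxygen. C5 and C2 now form the double bond of an allyl group, and C2 is its methylene end.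

Which bonds change, then? C8-C1 forms and O3-C2 breaks. C7-O3 and C2-C5 rise to double bonds. C8-C7 and C5-C1 drop to single bonds. Do the hydrogens move? Each one stays on its carbon, and the methyl group and the aryl ring stand outside the reacting atoms. All six changes belong to one step, and at its transition state the six reacting atoms form a ring in a boat shape.

How high is this step? No structure was relaxed in a solvent: each number there rests on single points at the gas-phase geometries and is set against the gas phase; energies are electronic, at B3LYP-D3(BJ)/def2-SVP, the barrier counted from the minimum at the reactant end of the path; 0.5 kcal/mol or less counts as about the same. The calculation gives this step a barrier of 29.2 kcal/mol in the gas phase. In the conductor-like model acetonitrile lowers the barrier by 1.1 kcal/mol and toluene lowers it by 0.6 kcal/mol. In SMD acetonitrile lowers the barrier by 0.6 kcal/mol and toluene lowers it by 0.4 kcal/mol: the second counts as about the same as in the gas phase. The conductor-like model and SMD lie within 0.5 kcal/mol of each other in the barrier, for each solvent. By charge is meant the IAO charge. The labelled atoms are C8, C7, O3, C2, C5 and C1, the six atoms of the chain from the ring-bearing carbon to the terminal methylene carbon, and at them C8-C1 forms, O3-C2 breaks, C7-O3 and C2-C5 rise to double bonds, and C8-C7 and C5-C1 drop to single bonds. At the transition state the labelled atoms bear 0.18 e more charge, signs aside, than at the reactant end of the path. Of every 100 steps computed alike whose labelled atoms bear over 0.10 e more charge, signs aside, at the transition state, acetonitrile in the conductor-like model lowers the barrier in 64, leaves it about the same in 20 and raises it in 16: this step is one of the 64 with the lower barrier; in SMD acetonitrile lowers this step's barrier.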